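In `FC(F)(F)c1cccc([C:2]#[N+:8][CH2-:7])c1.COC(=O)[C:3]#[N:9]>>COC(=O)[C:3]1=[N:9][CH2:7][N:8]=[C:2]1c1cccc(C(F)(F)F)c1`, the bonds that have to be made are C2-C3 and C7-N9, and no pair of bonded atoms on the left side comes apart. The step drawn here, read from left to right, is a 1,3-dipolar cycloaddition of a nitrile ylide to a cyano group. The left side holds two molecules. One, `[CH2-:7][N+:8]#[C:2]c1cccc(C(F)(F)F)c1`, is the nitrile ylide: a chain of the three atoms C2, N8 and C7, with a triple bond drawn between C2 and N8 and a single bond drawn between N8 and C7. N8 carries the formal positive charge and C7 the formal negative charge. C7 bears two hydrogens. C2 bears a phenyl ring, and that ring carries a trifluoromethyl group meta to C2. The other molecule, `COC(=O)[C:3]#[N:9]`, is a methyl ester with a cyano group on its carbonyl carbon. C3 is the cyano carbon, bonded to the carbonyl carbon of the ester group, and N9 is the terminal nitrogen of the cyano group, with no substituent. The right side holds one molecule, `COC(=O)[C:3]1=[N:9][CH2:7][N:8]=[C:2]1c1cccc(C(F)(F)F)c1`, which is drawn with no formal charges. The new bond C2-C3 joins the aryl-bearing carbon to the ester-bearing carbon, and the new bond C7-N9 joins the methylene carbon to the former terminal nitrogen. These two bonds close a five-membered ring of C2, C3, N9, C7 and N8. In that ring, C3 and N9 are joined by a double bond, and a second double bond joins C2 and N8. C7 stands between the two nitrogens, with a single bond to each.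

Reaction energies are differences between the separate, relaxed molecules of the two sides; all energies are electronic energies in the gas phase; both levels are run on one set of geometries, from B3LYP-D3(BJ)/def2-SVP. This step's reaction energy is -58.6 kcal/mol at B3LYP/def2-SVP and -66.3 kcal/mol at B3LYP-D3(BJ)/def2-SVP; the shift is -7.7 kcal/mol. Within the class, over 54 counted steps, the shift has its median at -6.7 kcal/mol; -8.5 kcal/mol to -5.1 kcal/mol holds eight of ten; this step is among those counted and lies inside that span. For a further step of this class, the class's rule gives that step's reaction energy at B3LYP-D3(BJ)/def2-SVP as the one at B3LYP/def2-SVP less 6.7 kcal/mol, usually to within 1.8 kcal/mol, that span's farthest reach from its median; the margin is on the shift between the two levels alone, not on how accurate either level is. This step by the rule: -58.6 kcal/mol less 6.7 kcal/mol comes to -65.3 kcal/mol, against -66.3 kcal/mol at B3LYP-D3(BJ)/def2-SVP, a gap of 1.0 kcal/mol, inside the margin; if the 6.7 kcal/mol is left out, the gap comes to 7.7 kcal/mol.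

How often such an estimate holds was counted on some computed cases of the class; for further cases it may hold less often.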